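In `[H]/N=[CH:5]\[N:6](C)C=C.N=[CH2:1]>>[H]/N=[CH:1]\[CH:5]=N/[H].C=C[NH:6]C`, a methyl group and a vinyl group sit on N6, the amine nitrogen next to the reacting carbon C5. The steps classed with this one are steps that start from two molecules, taken from a public data set and computed anew; they share one pattern of bonds with it: a carbon-carbon bond forms, a hydrogen-nitrogen bond forms, a carbon-hydrogen bond breaks and a carbon-nitrogen bond breaks. In the steps of one class the same bonds change and the same ones share an atom; the members have at most 10 non-hydrogen atoms. One partner, `[H]/N=[CH:5]\[N:6](C)C=C`, is an amidine. Its carbon C5 bears one hydrogen, a double bond to an imine nitrogen that carries one hydrogen, and the single bond to N6. As drawn, N6 bears no hydrogen, and its three bonds go to C5, the methyl carbon and the vinyl group. The other partner, `[CH2:1]=N`, is methanimine. Its carbon C1 bears two hydrogens, one of them H1, and a double bond to a nitrogen that carries one hydrogen. Four bonds change between these two molecules. C1-C5 forms between the two imine carbons, and N6-C5 breaks. H1-C1 breaks, and N6-H1 forms. At the saddle point, C1, C5, N6 and H1 make up a ring of four atoms. New in `[H]/N=[CH:1]\[CH:5]=N/[H]` is C1-C5, and each of these two carbons now bears one hydrogen and a double bond to nitrogen. New in `C=C[NH:6]C` is N6-H1, and N6 now bears the former H1, the methyl group and the vinyl group. The two barriers are taken from the separated molecules; one level serves throughout, B3LYP-D3(BJ)/def2-SVP in the gas phase, for geometries and harmonic frequencies too; in this class two molecules meet at the saddle point. At absolute zero the vibrations still hold energy, the zero-point energy; its change up to the saddle point corrects the electronic barrier. This step's barrier: 79.8 kcal/mol in electronic energy, 77.0 kcal/mol with zero-point energy; the correction is -2.8 kcal/mol. In the 130 steps counted for this class the median correction is -1.6 kcal/mol, four in five from -2.6 kcal/mol to -0.4 kcal/mol; this step's correction lies under that range. On a further step of the class take 1.6 kcal/mol off the electronic barrier and keep a margin of 1.2 kcal/mol: that held in at least four of five counted steps. Tried on this step: 79.8 kcal/mol with 1.6 kcal/mol taken off comes to 78.2 kcal/mol; the calculation gives 77.0 kcal/mol: 1.2 kcal/mol off, inside the margin; the margin is the greater distance from the median to an end of the range, so a step past the end nearer the median may still fall inside it.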